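`CC(C)[C@@H]1[C@H](C)[C@@H:3]2[CH:6]=[CH:7][C@H:9]1[N:1]=[N:2]2`

The bonds to be made and broken, with C3-N2 and N1-C9 on the broken side, stand in this drawing: `CC(C)[C@@H]1[C@H](C)[C@@H:3]2[CH:6]=[CH:7][C@H:9]1[N:1]=[N:2]2>>CC(C)[C@@H]1[C@H](C)[CH:3]=[CH:6][CH:7]=[CH:9]1.[N:2]#[N:1]`. As drawn, from left to right, this step is a retro-Diels-Alder loss of dinitrogen from the bridged adduct of an azine and an alkene or allene. The reactant is a bicycle, and each of its rings has six members. C3 and C9 are its two bridgeheads, each with one hydrogen, and three bridges of two atoms run between them: N1 and N2 joined by a double bond, C6 and C7 joined by a double bond, and a saturated pair of carbons. In that saturated pair, the carbon bonded to C3 carries the methyl group and the carbon bonded to C9 carries the isopropyl group. On the product side stand two molecules: dinitrogen, made of N1 and N2, and a six-membered carbon ring with two double bonds. C3-N2 breaks and N1-C9 breaks. No new bond joins two atoms that were apart in the reactant. The bonding between atoms already joined changes instead: C3-C6 rises to a double bond, C9-C7 rises to a double bond, C7-C6 drops to a single bond, and N2-N1 rises to a triple bond. C3 and C9 are stereocentres in the reactant and plain alkene carbons in the diene. The geometries, the harmonic frequencies and the energies all come from one level, B3LYP-D3(BJ)/def2-SVP in the gas phase; each reaction energy is the difference between the separate, relaxed molecules of the two sides: what the product side has, less what the reactant side has; in this class one molecule becomes two. A correction of -4.3 kcal/mol leads from this step's reaction energy of -35.9 kcal/mol in electronic energy to -40.2 kcal/mol with zero-point energy. The correction is a change in zero-point energy, the energy that every vibration keeps even at absolute zero: two molecules made from one have fewer vibrations together than the one had. Over 8,144 computed steps of every class in which one molecule becomes two (up to 24 non-hydrogen atoms), the middle one of the corrections is -3.8 kcal/mol; four in five stay between -5.0 kcal/mol and -2.4 kcal/mol; for a step whose class is not counted, that gives: electronic reaction energy less 3.8 kcal/mol, margin 1.4 kcal/mol. Narrowed to this class (538 counted steps) the median correction is -4.1 kcal/mol and four in five fall between -4.4 kcal/mol and -3.8 kcal/mol; this step lies inside that range. For a further step of the class: take 4.1 kcal/mol off its electronic reaction energy to obtain the one with zero-point energy; margin 0.3 kcal/mol, that range's farthest reach from its median; both margins are on the correction between the two kinds of energy, neither on the level's own error. On this step, by the count of molecules alone, -35.9 kcal/mol less 3.8 kcal/mol gives -39.7 kcal/mol, 0.5 kcal/mol from the computed -40.2 kcal/mol: inside the count's margin of 1.4 kcal/mol. The class's rule on this step: -35.9 kcal/mol less 4.1 kcal/mol gives -40.0 kcal/mol, 0.2 kcal/mol from the computed -40.2 kcal/mol, inside the class's margin of 0.3 kcal/mol; of the two the class's rule lands nearer.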